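`COC[C:6](=[CH2:8])[CH2:7][O:9][C:2]#[N:4]`

The ring of six reacting atoms at the saddle point runs through N4, C2, O9, C7, C6 and C8 in the reaction `COC[C:6](=[CH2:8])[CH2:7][O:9][C:2]#[N:4]>>COC[C:6]([CH2:8][N:4]=[C:2]=[O:9])=[CH2:7]`. As drawn, from left to right, this step is a [3,3]-sigmatropic rearrangement of an allylic cyanate or thiocyanate to an isocyanate or isothiocyanate.

Which bonds change around this ring? In the reactant, O9 links the methylene carbon C7 to the cyano carbon C2, and N4 stands at the end of the cyano group. C8 is the methylene end of the double bond to C6. The new bond N4-C8 forms, and O9-C7 breaks. C2-O9 rises to a double bond, C7-C6 rises to a double bond, and C6-C8 drops to a single bond. N4-C2 is drawn triple in the reactant and double in the product. The methoxymethyl group stays on C6 on both sides.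

How high is the saddle point of this change? The saddle point and the minima on both sides were optimised at B3LYP-D3(BJ)/def2-SVP, and every other level here is a single point on those structures. The level here is B3LYP-D3(BJ)/def2-SVP in the gas phase and the kind of energy electronic energy, save where another is named; a barrier is measured from the reactant at its lowest located minimum. For the step from `C=C(COC)COC#N` to `C=C(CN=C=O)COC`, the calculation finds a barrier of 16.5 kcal/mol at B3LYP-D3(BJ)/def2-SVP in the gas phase, in electronic energy, above the reactant at its lowest located minimum.

What do the other levels give for the same saddle point? One of them yields a barrier of 24.6 kcal/mol at M06-2X/6-31G(d)//B3LYP-D3(BJ)/def2-SVP in the gas phase, in electronic energy, above the reactant at its lowest located minimum. The next assigns the step a barrier of 17.4 kcal/mol at PBE0-D3(BJ)/def2-TZVP//B3LYP-D3(BJ)/def2-SVP in the gas phase, in electronic energy, above the reactant at its lowest located minimum. The third level brings a barrier of 22.7 kcal/mol at ωB97X-D/def2-SVP//B3LYP-D3(BJ)/def2-SVP in the gas phase, in electronic energy, above the reactant at its lowest located minimum.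

What separates the two ends of the path, reactant and product? The level of the optimisation returns a -31.1 kcal/mol reaction energy at B3LYP-D3(BJ)/def2-SVP in the gas phase, in electronic energy, between the reactant and the product, each at its lowest located minimum. From the first single point comes a -25.4 kcal/mol reaction energy at M06-2X/6-31G(d)//B3LYP-D3(BJ)/def2-SVP in the gas phase, in electronic energy, between the reactant and the product, each at its lowest located minimum. The second brings a -30.8 kcal/mol reaction energy at PBE0-D3(BJ)/def2-TZVP//B3LYP-D3(BJ)/def2-SVP in the gas phase, in electronic energy, between the reactant and the product, each at its lowest located minimum. The third yields a -31.8 kcal/mol reaction energy at ωB97X-D/def2-SVP//B3LYP-D3(BJ)/def2-SVP in the gas phase, in electronic energy, between the reactant and the product, each at its lowest located minimum.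

How far does each barrier lie from the one at the level of the optimisation? With B3LYP-D3(BJ)/def2-SVP as the reference, M06-2X/6-31G(d)//B3LYP-D3(BJ)/def2-SVP gives a barrier, counted from the reactant at its lowest located minimum, that is 8.1 kcal/mol higher, in electronic energy in the gas phase. For the second single point, with B3LYP-D3(BJ)/def2-SVP as the reference, PBE0-D3(BJ)/def2-TZVP//B3LYP-D3(BJ)/def2-SVP moves the barrier, counted from the reactant at its lowest located minimum, by no more than 0.9 kcal/mol, which counts as about the same, in electronic energy in the gas phase. For the third, with B3LYP-D3(BJ)/def2-SVP as the reference, ωB97X-D/def2-SVP//B3LYP-D3(BJ)/def2-SVP gives a barrier, counted from the reactant at its lowest located minimum, that is 6.2 kcal/mol higher, in electronic energy in the gas phase.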